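As drawn in `N1(CCCN(CC1)c1ccc(cn1)C#N)C(N(c1noc(C(C)(C)C)[c:1]1)C[CH:9]=[CH2:4])=O>>CC(C)(C)c1[c:1]2c(N(C[C@@H:9]2[CH2:4])C(N2CCCN(c3ncc(C#N)cc3)CC2)=O)no1`, the radical centre C1 lies in the isoxazole ring, flanked by the carbon that bears the tert-butyl group and by the carbon that bears the urea nitrogen. That same nitrogen carries the allyl group, whose methylene is joined to C9, and C9 is double-bonded to the terminal carbon C4. The far side of the urea holds a seven-membered ring with two nitrogens, one of them attached to a pyridine ring that bears the cyano group. What happens here is an attack of an aryl radical on an allyl group that makes a five-membered ring. C9-C1 forms, and C4-C9 falls to a single bond. The drawn product carries the radical on the methylene C4, and in the product C9 is a stereocentre bearing one hydrogen.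

Two questions on the geometry stand open. How long is the new bond at the transition state? And how far has the double bond changed there? The calculation places C9-C1 at 2.27 Å at the transition state, and C9-C1 at 1.51 Å in the path's last minimum. For the second bond, the optimised structures give C4-C9 at 1.33 Å at the start of the path, C4-C9 at 1.35 Å in the transition structure and C4-C9 at 1.48 Å at the path's end.

The energy of the step remains to be asked about. For the energies, counting starts at the minimum at the start of the path, in gas-phase free energy (low modes after Grimme, 298 K, 1 atm). Behind the energies and geometries stands a neural network potential, OrbMol v2. How high does the barrier stand, and where does the step finish? The ring closure has a 2.2 kcal/mol barrier. Alongside it stands a reaction energy that comes to -33.4 kcal/mol between the two end minima. The barrier belongs to one initial conformer. The potential was built to copy ωB97M-V/def2-TZVPD.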